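`CC[C:6](=[O:4])/[C:7](c1ccoc1)=[C:2](/C)[O:5][C:1](C)=O>>CC/[C:6]([O:4][C:1](C)=O)=[C:7](\c1ccoc1)[C:2](C)=[O:5]`

`CC[C:6](=[O:4])/[C:7](C(=O)OC)=[C:2](/C)[O:5][C:1](C)=O>>CC/[C:6]([O:4][C:1](C)=O)=[C:7](\C(=O)OC)[C:2](C)=[O:5]`

The two reactions drawn here belong to one class: read from left to right, each is a 1,5-shift of an acyl group between the two oxygens of an enol ester of a 1,3-dicarbonyl compound.

The chain of atoms and the acyl transfer stay the same in both reactions. Each reactant is an enol ester. C2 carries a methyl group and O5, O5 carries the acetyl group through C1, and C2 is joined by a double bond to C7. C7 is bonded in turn to C6, the carbonyl carbon of a ketone; C6 also carries an ethyl group, and its carbonyl oxygen is O4. In each reaction O4-C1 forms and O5-C1 breaks, and the acetyl group passes from O5 to O4. In the same step C6-C7 rises to a double bond, C2-O5 rises to a double bond, O4-C6 drops to a single bond and C7-C2 drops to a single bond.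

One group differs, and it stands on C7. The 3-furyl member carries a furan ring there, attached through a ring carbon; the methoxycarbonyl member carries a methyl ester, attached through its carbonyl carbon. C7 forms and breaks no bond as drawn, while its bonds to C6 and C2 change order. It lies next to C6 and C2, two bonds from O4 and O5, and three bonds from C1. Each product is again an enol ester: C6 carries the ethyl group and the acetylated O4 and is double-bonded to C7, while C2 and O5 make up the carbonyl of a methyl ketone attached to C7.

A gap is called only where it is larger than 1.0 kcal/mol; the zero of both barriers is the reactant at its lowest located minimum; the energies in both media rest on the geometries optimised in the gas phase; the kind of energy and the level stay the same throughout: electronic energy, at B3LYP-D3(BJ)/def2-SVP.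

For the 3-furyl member the barrier in the gas phase is 12.2 kcal/mol, for the methoxycarbonyl member it is 10.2 kcal/mol: the methoxycarbonyl member has the lower one, by 2.0 kcal/mol.

The 3-furyl member's barrier stands at 12.3 kcal/mol and the methoxycarbonyl member's at 10.6 kcal/mol in a conductor-like polarizable continuum model of acetonitrile; the gap is 1.7 kcal/mol, and the lower barrier is the methoxycarbonyl member's.

Going from the gas phase to the conductor-like model of acetonitrile, the barrier of the 3-furyl member moves by +0.1 kcal/mol, that of the methoxycarbonyl member by +0.4 kcal/mol: the gap (the methoxycarbonyl member's barrier less the 3-furyl member's) goes from -2.0 kcal/mol to -1.7 kcal/mol and so moves by 0.3 kcal/mol.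

For the 311 pairs counted in this class, which 235 reactions make up, a single barrier moves by a median of 0.5 kcal/mol, the gap of a pair by a median of 0.3 kcal/mol, signs left aside; eight of ten gaps keep within 0.8 kcal/mol; of the 175 pairs whose gap is called in the gas phase, the order is kept in the conductor-like model of acetonitrile by 149, turned round by none and too close to call for 26; the count holds this pair too.

Where a further pair of the class comes in, the estimate of the gap in the conductor-like model of acetonitrile is the gap in the gas phase, to within 0.8 kcal/mol in eight cases of ten; a barrier by itself moves by 0.5 kcal/mol in the median, more than a gap (0.3 kcal/mol) but less than twice as far; how true the continuum model is lies outside these numbers.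

The gap of this pair moves by 0.3 kcal/mol, which lies within the 0.8 kcal/mol of eight in ten; the methoxycarbonyl member has the lower barrier in the gas phase and in the conductor-like model of acetonitrile alike: the order holds.

How often such an estimate holds was counted on some computed cases of the class; for further cases it may hold less often.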